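The bonds to be made and broken are named by the atom labels of `C[C:5]#[N+:8][O-:9].CN(C)C(=O)[C:2]#[N:4]>>CN(C)C(=O)[c:2]1[o:9][n:8][c:5](C)[n:4]1`. The step drawn here, read from left to right, is a 1,3-dipolar cycloaddition of a nitrile oxide to a cyano group. Two bonds have to be made, C5-N4 and O9-C2, and the drawing shows no bond that breaks outright. In the nitrile oxide `C[C:5]#[N+:8][O-:9]`, the three-atom chain runs from C5 through N8 to O9. C5 carries a methyl group and is triple-bonded to N8, which bears the formal positive charge, while O9 bears the formal negative charge. In `CN(C)C(=O)[C:2]#[N:4]`, the cyano group consists of C2 and N4, joined by a triple bond, and C2 is attached to the carbonyl carbon of a dimethylamide group. The new bond C5-N4 joins the carbon end of the chain to the cyano nitrogen, and the new bond O9-C2 joins the oxygen end to the cyano carbon. The product `C[c:5]1[n:8][o:9][c:2](C(=O)N(C)C)[n:4]1` has a five-membered ring of C2, O9, N8, C5 and N4, with the methyl group on C5 and the dimethylamide group on C2. In a drawing with localised bonds, C5-N8 and N4-C2 are double bonds in that ring, and N8 and O9 carry no formal charge. The barriers told here are electronic energies, all at B3LYP-D3(BJ)/def2-SVP; nothing was optimised in a solvent model: the gas-phase geometries are kept, and the energy in such a model is computed on them as they are; a barrier is counted from the separated molecules. For this step a barrier of 8.0 kcal/mol in the gas phase stands beside one of 11.6 kcal/mol in a conductor-like polarizable continuum model of acetonitrile, a shift of +3.6 kcal/mol with the change of medium. Looking at all 66 counted steps of this class, the median of the shifts is +3.7 kcal/mol, and +2.7 kcal/mol to +5.1 kcal/mol is the span of eight in ten; this step is one of the counted; it lies within that span. For a further step that belongs to this class, the estimate of the barrier in the conductor-like model of acetonitrile is the value in the gas phase plus 3.7 kcal/mol, in most cases within 1.4 kcal/mol (so far does the span reach from its median); no error of a continuum model is in that margin, only the spread of the shift. Carried out on this step, the rule gives 8.0 kcal/mol plus 3.7 kcal/mol, that is 11.7 kcal/mol; the barrier computed in the conductor-like model of acetonitrile is 11.6 kcal/mol, a distance of 0.1 kcal/mol, inside the margin; without the 3.7 kcal/mol of the rule the gap is 3.6 kcal/mol.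

How often such an estimate holds was counted on some computed cases of the class; for further cases it may hold less often.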